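`C[O:5][C@:3]1(CC2CCC2)[N:6]=[N:7]1`

Let us take our time and start with the drawing on the left. The reactant holds two rings, a three-membered ring of one carbon and two nitrogens, and a four-membered ring of carbons. We call the carbon of the three-membered ring C3 and its two nitrogen neighbours N6 and N7. N6 and N7 are joined to each other by a double bond as drawn. C3 carries two groups outside that ring: a methoxy group, bound through O5, and a methylene carbon that links C3 to the cyclobutane ring. The labelled atoms are four, all of them in the ring of carbon and nitrogen or directly on it.

Now we write the step out in full: `C[O:5][C@:3]1(CC2CCC2)[N:6]=[N:7]1>>C[O:5][C:3]CC1CCC1.[N:6]#[N:7]`. As drawn, from left to right, this step is a loss of dinitrogen from a diazirine to a carbene. Reading the two sides against each other, we see that C3-N6 breaks and C3-N7 breaks, in the same step as drawn. N6 and N7 leave as one molecule, `N#N`, drawn with a triple bond between them. C3 stands on the right with two bonds drawn, one to O5 and one to the methylene carbon, and the cyclobutane ring is drawn alike on both sides, here in `CO[C]CC1CCC1`.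

Three things are open for us now: where the transition state lies, how high it stands, and what C3-N6 and C3-N7 look like along the way. We begin with the terms we use at this board: the level is B3LYP-D3(BJ)/def2-SVP in the gas phase and the energies are given in electronic energy, unless something else is named; a barrier is counted from the minimum at the reactant end of the path. By bond order is meant the Wiberg bond order in the IAO basis, by charge the IAO charge. The path has a single stage.

Where does the transition state lie? The transition state comes at 28% of the stretch of the path in which the bonds change. Judged by how far the bond changes have come at the transition state, 36% on average (under 40% early, over 60% late), the transition state is early; the per cent of the stretch says where it lies on the way, which is another measure.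

How high does it stand? The calculation gives a 27.9 kcal/mol barrier in electronic energy above the minimum at the reactant end of the path at B3LYP-D3(BJ)/def2-SVP in the gas phase. Right beside it we place a 29.5 kcal/mol barrier in electronic energy above the minimum at the reactant end of the path at ωB97M-V/def2-TZVP//B3LYP-D3(BJ)/def2-SVP in the gas phase.

What do C3-N6 and C3-N7 look like at the saddle point? 28% into the stretch of the path in which the bonds change, the electronic energy at B3LYP-D3(BJ)/def2-SVP in the gas phase stands at 27.9 kcal/mol above the minimum at the reactant end of the path; C3-N6 is 1.72 Å long (bond order 0.68), C3-N7 is 2.02 Å long (0.52).

How long are C3-N6 and C3-N7 toward the close of the stretch we follow? 97% into that stretch the energy stands at 8.1 kcal/mol; C3-N6 is 2.55 Å long (bond order 0.06), C3-N7 is 2.77 Å long (0.05). The point at 97% of that stretch is not the path's end: its energy stands 6.1 kcal/mol above the minimum at the product end of the path. For the whole step we have a 2.0 kcal/mol reaction energy in electronic energy between the minima at the two ends of the path at B3LYP-D3(BJ)/def2-SVP in the gas phase. On the same geometries the more reliable ωB97M-V/def2-TZVP gives this step a reaction energy of -3.5 kcal/mol. In electronic energy the step is therefore downhill, not uphill.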